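Start with the drawing: `c1cc[c:2]([N+:4]#[C-:5])c(C2CCC2)c1>>c1cc[c:2]([C:5]#[N:4])c(C2CCC2)c1`. C2 is a ring carbon and carries the isocyano group through N4, and C5 is the terminal carbon of that group. The neighbouring ring carbon carries a cyclobutyl group. C2-C5 forms and C2-N4 breaks, and the cyclobutyl ring keeps all its bonds. As drawn, from left to right, this step is a rearrangement of an isocyanide to a nitrile.

What does that exchange cost, and what does it pay back? The forecaster reasoned that the cost lay in bending the isocyano group and in loosening C2-N4 while C2-C5 was still weak. It expected the aryl carbon and the ortho cyclobutyl group each to take a little off that cost. The forecaster argued that the nitrile should end up beneath the isocyanide on the strength of its triple bond and its normal carbon-carbon single bond.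

Any number needs its terms fixed beforehand: energies are given in electronic energy at ωB97M-V/def2-TZVP//B3LYP-D3(BJ)/def2-SVP in the gas phase, unless something else is named, and a barrier is counted from the reactant at its lowest located minimum. The climb from `[C-]#[N+]c1ccccc1C1CCC1` comes to a barrier of 36.4 kcal/mol in electronic energy above the reactant at its lowest located minimum at ωB97M-V/def2-TZVP//B3LYP-D3(BJ)/def2-SVP in the gas phase. The blind forecast of 37.0 kcal/mol for the barrier in electronic energy above the reactant at its lowest located minimum at ωB97M-V/def2-TZVP//B3LYP-D3(BJ)/def2-SVP in the gas phase was 0.6 kcal/mol too high, which counts as a hit. Between the two ends of the step stands a reaction energy in electronic energy between the separate, relaxed molecules of the two sides at ωB97M-V/def2-TZVP//B3LYP-D3(BJ)/def2-SVP in the gas phase that comes to -19.8 kcal/mol. The blind forecast of -21.0 kcal/mol for the reaction energy in electronic energy between the separate, relaxed molecules of the two sides at ωB97M-V/def2-TZVP//B3LYP-D3(BJ)/def2-SVP in the gas phase was 1.2 kcal/mol too low, which counts as a hit.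

Is a bare electronic energy the right quantity, though? The zero-point correction leaves a barrier of 34.8 kcal/mol in electronic energy with zero-point energy above the reactant at its lowest located minimum at ωB97M-V/def2-TZVP//B3LYP-D3(BJ)/def2-SVP in the gas phase. Thermal terms bring a barrier of 34.6 kcal/mol in enthalpy above the reactant at its lowest located minimum at ωB97M-V/def2-TZVP//B3LYP-D3(BJ)/def2-SVP in the gas phase. The harmonic treatment then yields a barrier of 35.1 kcal/mol in free energy (harmonic, 1 atm) above the reactant at its lowest located minimum at ωB97M-V/def2-TZVP//B3LYP-D3(BJ)/def2-SVP in the gas phase.

What of the soft vibrations? In the treatment after Grimme, each vibration's entropy lies between that of a harmonic oscillator and that of a free rotor, a softer vibration sitting closer to the rotor, while zero-point energy and enthalpy stay harmonic. That treatment gives a barrier of 35.0 kcal/mol in free energy (low modes after Grimme, 1 atm) above the reactant at its lowest located minimum at ωB97M-V/def2-TZVP//B3LYP-D3(BJ)/def2-SVP in the gas phase. The other standard state brings a barrier of 35.1 kcal/mol in free energy (harmonic, 1 M) above the reactant at its lowest located minimum at ωB97M-V/def2-TZVP//B3LYP-D3(BJ)/def2-SVP in the gas phase and a barrier of 35.0 kcal/mol in free energy (low modes after Grimme, 1 M) above the reactant at its lowest located minimum at ωB97M-V/def2-TZVP//B3LYP-D3(BJ)/def2-SVP in the gas phase.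

How much rests on the method? With the saddle point and the minima on both sides kept as optimised at B3LYP-D3(BJ)/def2-SVP, the barrier in electronic energy above the reactant at its lowest located minimum in the gas phase comes to 41.3 kcal/mol at B3LYP-D3(BJ)/def2-SVP, 38.9 kcal/mol at B3LYP-D3(BJ)/def2-TZVP, 37.3 kcal/mol at PBE0-D3(BJ)/def2-TZVP, 41.3 kcal/mol at ωB97X-D/def2-SVP and 36.4 kcal/mol at ωB97M-V/def2-TZVP. Staying with one functional, in electronic energy in the gas phase, the change from B3LYP-D3(BJ)/def2-SVP to B3LYP-D3(BJ)/def2-TZVP//B3LYP-D3(BJ)/def2-SVP lowers the barrier, counted from the reactant at its lowest located minimum, by 2.5 kcal/mol. With a new functional as well, in electronic energy in the gas phase, the change from B3LYP-D3(BJ)/def2-SVP to PBE0-D3(BJ)/def2-TZVP//B3LYP-D3(BJ)/def2-SVP lowers the barrier, counted from the reactant at its lowest located minimum, by 4.1 kcal/mol. For the third comparison, in electronic energy in the gas phase, the change from B3LYP-D3(BJ)/def2-SVP to ωB97X-D/def2-SVP//B3LYP-D3(BJ)/def2-SVP moves the barrier, counted from the reactant at its lowest located minimum, by 0.0 kcal/mol, which counts as about the same.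

One question remains: what do continuum solvents do? Going from the gas phase to a conductor-like polarizable continuum model of acetonitrile at B3LYP-D3(BJ)/def2-SVP, in electronic energy, moves the barrier, counted from the reactant at its lowest located minimum, by 0.2 kcal/mol, which counts as about the same; going from the gas phase to the SMD (solvation model based on density) continuum model of acetonitrile at B3LYP-D3(BJ)/def2-SVP, in electronic energy, moves the barrier, counted from the reactant at its lowest located minimum, by 0.4 kcal/mol, which counts as about the same. Going from the gas phase to a conductor-like polarizable continuum model of toluene at B3LYP-D3(BJ)/def2-SVP, in electronic energy, moves the barrier, counted from the reactant at its lowest located minimum, by 0.2 kcal/mol, which counts as about the same; going from the gas phase to the SMD (solvation model based on density) continuum model of toluene at B3LYP-D3(BJ)/def2-SVP, in electronic energy, moves the barrier, counted from the reactant at its lowest located minimum, by 0.2 kcal/mol, which counts as about the same.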